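How high is the barrier on this step: `Cl[C:8][CH2:4]c1ccoc1>>Cl/[CH:8]=[CH:4]/c1ccoc1`? Start with the left side of the drawing. C8 carries a chlorine and is joined to C4, and it bears no hydrogen at all. C4 is a methylene carbon: it holds H4, a second hydrogen and the furan ring. Now the right side. C8 has picked up H4 and kept its chlorine, and a double bond joins it to C4, which keeps the furan ring and one hydrogen.

The step drawn here, read from left to right, is a 1,2-shift of hydrogen in a singlet carbene.

The bookkeeping is short. H4-C8 forms, H4-C4 breaks, and C4-C8 rises to a double bond. The chlorine stays on C8 and the furan ring stays on C4, and the drawing changes nothing inside the ring. That leaves a few things to settle before any talk of energy. How long are the two bonds to H4 at the top of the pass? How far has each one come by then? Which of the two carbons takes up electrons as H4 crosses over?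

Take the lengths, and begin with the two ends for scale. The path runs between H4-C4 measuring 1.12 Å at the reactant end of the path and H4-C8 measuring 1.09 Å at the product end of the path. At the top of the pass, the optimised structure has 1.35 Å for H4-C8 and 1.28 Å for H4-C4 at the transition state.

For the progress of each bond, a definition comes in: bond orders are Wiberg bond orders in the IAO basis and charges are IAO charges, at B3LYP-D3(BJ)/def2-SVP. The saddle point carries an H4-C8 bond order of 0.41 at the transition state and an H4-C4 bond order of 0.48. H4-C8 has covered 40% of the way to its product bond order, and H4-C4 has covered 44% of the way to its product bond order. The link between the two carbons shows a C4-C8 bond order of 1.39. Where does that put the saddle point between the two ends? The transition state is central, and along the path the bonds change in one stage.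

Next, the electrons. The carbon that loses the hydrogen has a charge of -0.26 e on C4 at the reactant end of the path, and then a charge of -0.13 e on C4 at the transition state. The carbon that receives it has a charge of -0.14 e on C8 at the reactant end of the path, and then a charge of -0.28 e on C8 at the transition state. The moving atom itself has a charge of 0.19 e on H4 at the reactant end of the path, and then a charge of 0.25 e on H4 at the transition state.

Now the opening question can be answered, once the terms are plain: the setting, unless another is named: electronic energy, PBE0-D3(BJ)/def2-SVP//B3LYP-D3(BJ)/def2-SVP, the gas phase, with a barrier measured from the reactant at its lowest located minimum. The calculation arrives at a 5.9 kcal/mol barrier at PBE0-D3(BJ)/def2-SVP//B3LYP-D3(BJ)/def2-SVP in the gas phase, in electronic energy, above the reactant at its lowest located minimum.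

Does a solvent around the carbene alter that height? At B3LYP-D3(BJ)/def2-SVP, in electronic energy, the SMD (solvation model based on density) continuum model of acetonitrile in place of the gas phase lowers the barrier, counted from the reactant at its lowest located minimum, by 2.0 kcal/mol. With toluene as the medium, at B3LYP-D3(BJ)/def2-SVP, in electronic energy, the SMD (solvation model based on density) continuum model of toluene in place of the gas phase lowers the barrier, counted from the reactant at its lowest located minimum, by 1.3 kcal/mol.

One question remains for anyone planning around this carbene: where does the step end? The computed answer is a -65.9 kcal/mol reaction energy at PBE0-D3(BJ)/def2-SVP//B3LYP-D3(BJ)/def2-SVP in the gas phase, in electronic energy, between the reactant and the product, each at its lowest located minimum.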